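A: Take the isopropyl member as drawn, `C=[C:9](C)[CH:6](O)[C:1](C(C)C)=[O:8]>>C=[C:9](C)[C:1]1(C(C)C)[O:8][CH:6]1O`. C1 is the carbonyl carbon, doubly bonded to O8, and it bears the isopropyl group. C6 next to it bears a hydroxyl group and the alkenyl carbon C9.

B: And the other member?

A: `C=N[C:1](=[O:8])[CH:6](O)[C:9](=C)C>>C=N[C:1]1([C:9](=C)C)[O:8][CH:6]1O`. The hydroxyl group on C6 and the alkenyl carbon C9 are as in the isopropyl member. On C1 a methylideneamino group stands in place of isopropyl. The varied group sits on an atom that takes a new bond.

B: Which bonds change?

A: C1-C9 forms, C6-O8 forms, and C6-C9 breaks. The product holds a three-membered ring of C1, O8 and C6. The reacting atoms at the saddle point form a ring of four atoms.

B: What would one expect from the structures alone?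

A: The forecaster reasoned that C9 attacks C1 as a nucleophile. It reasoned that the branched alkyl group would feed electron density into the carbonyl and would hamper the approach of C9. The forecaster thought the nitrogen group would pull density away from C1 and would be slender. It expected the methylideneamino member to have the lower barrier.

B: Conventions, please.

A: For the energies, barriers are counted from the reactant as the data set optimised it on its own; unless something else is named they are given in electronic energy, in the gas phase, at B3LYP-D3/TZVP. The energies are the RGD1 data set's own, at B3LYP-D3/TZVP; the set assigned each saddle point to its reaction with a trained classifier and reports no path followed from any of them at a DFT level; bond orders and charges are ours, at B3LYP-D3(BJ)/def2-SVP on the data set's geometries.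

B: What does the calculation give for the two barriers?

A: On the barriers: the blind forecast that the methylideneamino member would have the lower barrier does not hold: the barrier in electronic energy at B3LYP-D3/TZVP in the gas phase (above the reactant as the data set optimised it on its own) for the isopropyl member, 69.8 kcal/mol, and that for the methylideneamino member, 69.3 kcal/mol, are about the same. As a difference, the barrier in electronic energy at B3LYP-D3/TZVP in the gas phase (above the reactant as the data set optimised it on its own) of the methylideneamino member and that of the isopropyl member lie 0.5 kcal/mol apart, which counts as about the same.

B: Then the saddle points. What do your bond orders mean?

A: Here the bond orders are of Wiberg's kind, in the IAO basis, at B3LYP-D3(BJ)/def2-SVP on the data set's geometries. The varied group stands on C1, and C1-C9 is the bond to ask about. In the calculation, at the transition state of the isopropyl member, C6-O8 is less advanced than C1-C9, and at the transition state of the methylideneamino member, C6-O8 is less advanced than C1-C9.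

B: And the breaking bond against the ring closure?

A: For one member, at the transition state of the isopropyl member, C6-O8 is less advanced than C6-C9; for the other, C6-C9 is further along than C6-O8 at the transition state of the methylideneamino member.

B: Distances?

A: The calculation finds that the two members are about the same in the C1-C9 distance, the C6-O8 distance, the C6-C9 distance and the mean share of their change in bond order that the three forming and breaking bonds have made, all at the transition state. Also, the transition state is central in both members.

B: How evenly do the bonds change?

A: By the calculation, the synchronicity at the transition state of the methylideneamino member, 0.62, is smaller than that at the transition state of the isopropyl member, 0.68.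

B: And the energy of the step itself?

A: The calculation finds that the reaction energy in electronic energy at B3LYP-D3/TZVP in the gas phase (between the molecules of the two sides, each as the data set optimised it on its own) for the isopropyl member, 24.6 kcal/mol, and that for the methylideneamino member, 25.3 kcal/mol, are about the same.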